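`Fc1c(F)c(F)c([C:6]([O:7][CH2:8][CH:2]=[CH2:5])=[CH2:3])c(F)c1F`

Six atoms make up the ring in which the bonds change: C3, C6, O7, C8, C2 and C5, in the reaction `Fc1c(F)c(F)c([C:6]([O:7][CH2:8][CH:2]=[CH2:5])=[CH2:3])c(F)c1F>>Fc1c(F)c(F)c([C:6](=[O:7])[CH2:3][CH2:5][CH:2]=[CH2:8])c(F)c1F`. C6 also bears a benzene ring with five fluorine atoms, and that ring keeps its bonds as drawn.

Which bonds change inside the six? C3 and C5 stand unbonded in the reactant, and C3-C5 forms. O7-C8 breaks. C6-O7 rises to a double bond, and C8-C2 rises to a double bond. C3-C6 drops to a single bond, and C2-C5 drops to a single bond. As drawn, from left to right, this step is a Claisen-type [3,3]-sigmatropic rearrangement of an allyl vinyl or allyl aryl ether, sulfide or amine. At the saddle point, the six reacting atoms lie as a chair.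

How high does that saddle point stand? A height needs a convention. The setting, unless another is named: electronic energy, ωB97M-V/def2-TZVP//B3LYP-D3(BJ)/def2-SVP, the gas phase, with a barrier measured from the reactant at its lowest located minimum. For this step the calculation arrives at a barrier that comes to 31.3 kcal/mol above the reactant at its lowest located minimum, in electronic energy at ωB97M-V/def2-TZVP//B3LYP-D3(BJ)/def2-SVP in the gas phase.

Does that figure stay put when the kind of energy changes? Zero-point energy is the next term, and with it the step has a barrier that comes to 30.4 kcal/mol above the reactant at its lowest located minimum, in electronic energy with zero-point energy at ωB97M-V/def2-TZVP//B3LYP-D3(BJ)/def2-SVP in the gas phase. The enthalpy of activation is the enthalpy of the transition state minus the enthalpy of the reactant. For this rearrangement, the enthalpy term brings a barrier that comes to 29.8 kcal/mol above the reactant at its lowest located minimum, in enthalpy at ωB97M-V/def2-TZVP//B3LYP-D3(BJ)/def2-SVP in the gas phase. Going from electronic energy to enthalpy at B3LYP-D3(BJ)/def2-SVP in the gas phase lowers the barrier, counted from the reactant at its lowest located minimum, by 1.5 kcal/mol. Free energy comes next, with a barrier that comes to 31.5 kcal/mol above the reactant at its lowest located minimum, in free energy (harmonic, 1 atm) at ωB97M-V/def2-TZVP//B3LYP-D3(BJ)/def2-SVP in the gas phase. The standard state enters with a barrier that comes to 31.5 kcal/mol above the reactant at its lowest located minimum, in free energy (harmonic, 1 M) at ωB97M-V/def2-TZVP//B3LYP-D3(BJ)/def2-SVP in the gas phase. The treatment of the low modes brings a barrier that comes to 31.2 kcal/mol above the reactant at its lowest located minimum, in free energy (low modes after Grimme, 1 atm) at ωB97M-V/def2-TZVP//B3LYP-D3(BJ)/def2-SVP in the gas phase. With both of these choices made, the step stands at a barrier that comes to 31.2 kcal/mol above the reactant at its lowest located minimum, in free energy (low modes after Grimme, 1 M) at ωB97M-V/def2-TZVP//B3LYP-D3(BJ)/def2-SVP in the gas phase. Going from electronic energy to free energy (low modes after Grimme, 1 M) at B3LYP-D3(BJ)/def2-SVP in the gas phase moves the barrier, counted from the reactant at its lowest located minimum, by 0.1 kcal/mol: the two values count as about the same.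

From where is the barrier counted? There is one molecule here, so no separated partners enter. The counts so far start from the reactant at its lowest located minimum. The path also begins at a minimum of its own, and that start brings a barrier that comes to 30.9 kcal/mol above the minimum at the reactant end of the path, in electronic energy at ωB97M-V/def2-TZVP//B3LYP-D3(BJ)/def2-SVP in the gas phase.

Where does the step lead? The step has a reaction energy of -19.6 kcal/mol between the minima at the two ends of the path, in electronic energy at B3LYP-D3(BJ)/def2-SVP in the gas phase. The step also shows a reaction energy of -19.7 kcal/mol between the minima at the two ends of the path, in electronic energy at ωB97M-V/def2-TZVP//B3LYP-D3(BJ)/def2-SVP in the gas phase.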